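The forecaster's first thought on seeing the structures would be that a six-membered ring is asked to fold into two three-membered ones. Let us draw it. The reactant is `C[N:4]1C[CH:6]=[N:5]N[C:2]1=O`, the product `C[N:4]1C[C@H:6]1[N:5]1N[C:2]1=O`. On the board we can read off what has to happen. N4 carries the methyl group and sits next to the carbonyl carbon C2. The bond N4-C2 breaks. N4-C6 forms, and with the methylene carbon between N4 and C6 that closes one three-membered ring. C2-N5 forms, and with the nitrogen that bears a hydrogen, which is joined to both C2 and N5, that closes the other. The double bond C6-N5 drops to a single bond. The four reacting atoms N4, C6, N5 and C2 make a ring of four atoms at the transition state.

Now the reasoning from the structures alone. The forecaster reasoned that N4 should be reluctant to leave C2 because its lone pair is shared with the carbonyl group. It thought that N5 would be a weak nucleophile toward a carbonyl carbon already flanked by two nitrogens. It expected the neighbouring nitrogen to add lone-pair repulsion in the small ring that closes. With three bonds reorganizing at once, the forecaster expected a very large barrier. The forecaster judged the step to be strongly uphill, and it inferred that the transition state should look like the product. The forming contact between C2 and N5 should then be near an ordinary single bond, and the forecaster pictured the breaking bond between N4 and C2 as substantially stretched.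

So what does the saddle point look like? The calculation gives N4-C6 at 1.50 Å and C2-N5 at 1.77 Å and N4-C2 at 1.73 Å at the transition state. For reference, the path starts with an N4-C2 distance of 1.37 Å at the reactant end of the path and ends with a C2-N5 distance of 1.38 Å at the product end of the path. Before we talk about how far each bond has come, a word on definitions: bond orders are Wiberg bond orders in the IAO basis and charges are IAO charges, at B3LYP-D3(BJ)/def2-SVP. On that scale, N4-C6 has made 83% of its change in bond order at the transition state. For the carbonyl carbon's two partners, N4-C2 has made 50% of its change in bond order, and C2-N5 has made 45% of its change in bond order. As for the sequence, along the path N4-C2 lags behind N4-C6, and along the path N4-C2 and C2-N5 change together. The saddle point has a single imaginary frequency of 456i cm-1, and of the stretching of the three forming and breaking bonds in the imaginary mode, C2-N5 makes up 70%. The charges tell us where the electrons sit on the way: the calculation gives a charge of -0.16 e on N5 at the reactant end of the path and then a charge of -0.41 e on N5 at the transition state.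

How high is the climb? The convention comes first: the level is M06-2X/def2-TZVP//B3LYP-D3(BJ)/def2-SVP in the gas phase and the energies are given in electronic energy, unless something else is named; a barrier is counted from the minimum at the reactant end of the path. The calculation then gives a 97.6 kcal/mol barrier in electronic energy above the minimum at the reactant end of the path at M06-2X/def2-TZVP//B3LYP-D3(BJ)/def2-SVP in the gas phase. Across the methods we have, the same saddle point gives a barrier in electronic energy above the minimum at the reactant end of the path in the gas phase of 105.5 kcal/mol at B3LYP-D3(BJ)/def2-SVP, 98.0 kcal/mol at ωB97M-V/def2-TZVP and 97.6 kcal/mol at M06-2X/def2-TZVP. The far end of the path corresponds to a reaction energy of 67.2 kcal/mol in electronic energy between the minima at the two ends of the path at M06-2X/def2-TZVP//B3LYP-D3(BJ)/def2-SVP in the gas phase.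

Now we go through the guesses one at a time. On the height: the blind forecast of 72.0 kcal/mol for the barrier in electronic energy above the minimum at the reactant end of the path at M06-2X/def2-TZVP//B3LYP-D3(BJ)/def2-SVP in the gas phase came out 25.6 kcal/mol too low. On the forming bond: the blind forecast of 1.72 Å for C2-N5 at the transition state came out 0.05 Å too short, which counts as a hit. Though that number holds, the contact is less fully formed than the nearly ordinary single bond that the forecaster described in words. On the breaking bond: the forecast of 2.05 Å for N4-C2 came out 0.32 Å too long. On where the saddle point lies along the path: the blind forecast that the transition state would be late does not hold: the saddle point is central.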